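`C[S@@:2](=[O:5])[C:4](C)(C)[CH2:9]C1CC1`

We start with what sits around the reacting atoms. S2 carries a methyl group and the oxygen O5, C4 carries two methyl groups, and C9 next door carries a cyclopropyl ring and H9. On the board the whole step is `C[S@@:2](=[O:5])[C:4](C)(C)[CH2:9]C1CC1>>C[S:2][OH:5].C[C:4](C)=[CH:9]C1CC1`. Reading across, H9-O5 forms, H9-C9 breaks, C4-S2 breaks, S2-O5 drops to a single bond, and C9-C4 rises to a double bond. As drawn, from left to right, this step is a sulfoxide syn elimination.

How high should this climb be? The forecaster reasoned that the tertiary carbon C4 would bring the barrier down. It reasoned that the cyclopropyl group on C9 would bring it down further by conjugating with the forming alkene. The forecaster judged that the whole step would be somewhat uphill in electronic energy. It argued that a weak oxygen-hydrogen bond and an alkene pi bond would not quite repay the carbon-sulfur and carbon-hydrogen bonds. It expected the stabilised alkene to reduce that cost.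

Now we need a convention for the energies. Energies are given in electronic energy at ωB97M-V/def2-TZVP//B3LYP-D3(BJ)/def2-SVP in the gas phase and a barrier is counted from the reactant at its lowest located minimum, unless something else is named. The climb to the saddle point comes out as a barrier of 35.0 kcal/mol above the reactant at its lowest located minimum, in electronic energy at ωB97M-V/def2-TZVP//B3LYP-D3(BJ)/def2-SVP in the gas phase. The blind forecast of 27.0 kcal/mol for the barrier in electronic energy above the reactant at its lowest located minimum at ωB97M-V/def2-TZVP//B3LYP-D3(BJ)/def2-SVP in the gas phase proved 8.0 kcal/mol too low.

Let us walk through the kinds of energy at this same saddle point. One step from the bare number we reach a barrier of 31.0 kcal/mol above the reactant at its lowest located minimum, in electronic energy with zero-point energy at ωB97M-V/def2-TZVP//B3LYP-D3(BJ)/def2-SVP in the gas phase. Enthalpy brings us to a barrier of 31.1 kcal/mol above the reactant at its lowest located minimum, in enthalpy at ωB97M-V/def2-TZVP//B3LYP-D3(BJ)/def2-SVP in the gas phase. The free energy of activation is the difference in free energy between the saddle point and the reactant. Its value here is a barrier of 30.8 kcal/mol above the reactant at its lowest located minimum, in free energy (harmonic, 1 atm) at ωB97M-V/def2-TZVP//B3LYP-D3(BJ)/def2-SVP in the gas phase. Switching the low modes gives a barrier of 30.8 kcal/mol above the reactant at its lowest located minimum, in free energy (low modes after Grimme, 1 atm) at ωB97M-V/def2-TZVP//B3LYP-D3(BJ)/def2-SVP in the gas phase. Switching the standard state alone gives a barrier of 30.8 kcal/mol above the reactant at its lowest located minimum, in free energy (harmonic, 1 M) at ωB97M-V/def2-TZVP//B3LYP-D3(BJ)/def2-SVP in the gas phase. Both switches at once give a barrier of 30.8 kcal/mol above the reactant at its lowest located minimum, in free energy (low modes after Grimme, 1 M) at ωB97M-V/def2-TZVP//B3LYP-D3(BJ)/def2-SVP in the gas phase.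

Next we turn to the level of theory. With the saddle point and the minima on both sides kept as optimised at B3LYP-D3(BJ)/def2-SVP, the barrier in electronic energy above the reactant at its lowest located minimum in the gas phase comes to 22.1 kcal/mol at B3LYP-D3(BJ)/def2-SVP, 25.4 kcal/mol at B3LYP-D3(BJ)/6-31G(d), 30.8 kcal/mol at PBE0-D3(BJ)/def2-TZVP and 35.0 kcal/mol at ωB97M-V/def2-TZVP. One shift stays with the functional of the geometry: set against B3LYP-D3(BJ)/def2-SVP, B3LYP-D3(BJ)/6-31G(d)//B3LYP-D3(BJ)/def2-SVP raises the barrier, counted from the reactant at its lowest located minimum, by 3.3 kcal/mol; both barriers are in electronic energy in the gas phase. The other changes the functional: set against B3LYP-D3(BJ)/def2-SVP, PBE0-D3(BJ)/def2-TZVP//B3LYP-D3(BJ)/def2-SVP raises the barrier, counted from the reactant at its lowest located minimum, by 8.7 kcal/mol; both barriers are in electronic energy in the gas phase.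

One more round remains. At B3LYP-D3(BJ)/def2-SVP, in electronic energy, a conductor-like polarizable continuum model of acetonitrile in place of the gas phase raises the barrier, counted from the reactant at its lowest located minimum, by 2.4 kcal/mol. Its partner model comes next: at B3LYP-D3(BJ)/def2-SVP, in electronic energy, the SMD (solvation model based on density) continuum model of acetonitrile in place of the gas phase raises the barrier, counted from the reactant at its lowest located minimum, by 1.5 kcal/mol. The other solvent takes its turn: at B3LYP-D3(BJ)/def2-SVP, in electronic energy, a conductor-like polarizable continuum model of toluene in place of the gas phase raises the barrier, counted from the reactant at its lowest located minimum, by 1.3 kcal/mol. Its second model closes the round: at B3LYP-D3(BJ)/def2-SVP, in electronic energy, the SMD (solvation model based on density) continuum model of toluene in place of the gas phase moves the barrier, counted from the reactant at its lowest located minimum, by 0.4 kcal/mol: the two values count as about the same.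

That leaves the place where the step leads. The path ends with a reaction energy that comes to 7.7 kcal/mol between the minima at the two ends of the path, in electronic energy at ωB97M-V/def2-TZVP//B3LYP-D3(BJ)/def2-SVP in the gas phase. We also have a reaction energy that comes to -1.4 kcal/mol between the minima at the two ends of the path, in electronic energy at B3LYP-D3(BJ)/def2-SVP in the gas phase. The two products show a reaction energy that comes to 17.6 kcal/mol between the separate, relaxed molecules of the two sides, in electronic energy at ωB97M-V/def2-TZVP//B3LYP-D3(BJ)/def2-SVP in the gas phase. The blind forecast of 10.0 kcal/mol for the reaction energy in electronic energy between the separate, relaxed molecules of the two sides at ωB97M-V/def2-TZVP//B3LYP-D3(BJ)/def2-SVP in the gas phase proved 7.6 kcal/mol too low.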